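`CCC(C)(C)[C:3]#[CH:4].C[BH:6]C>>CCC(C)(C)/[CH:3]=[CH:4]/[B:6](C)C`

`COC(C)(C)[C:3]#[CH:4].C[BH:6]C>>COC(C)(C)/[CH:3]=[CH:4]/[B:6](C)C`

The two reactions shown share their class: either one, taken from left to right as drawn, is a hydroboration of an alkyne by a free monomeric borane, boron and hydrogen adding to one side over four centres.

Both the ethyl member and the methoxy member have the same borane on the left-hand side: dimethylborane, in which B6 carries two methyl groups and H6. Beside it stands a terminal alkyne, with C4 as the end carbon, bearing its own hydrogen, and C3 as the inner carbon of the triple bond. The right-hand side of each reaction is a single molecule, an alkene. Its C4 carries the boron with both methyl groups, and its C3 carries the former H6. Two bonds are new on the right-hand side: C4-B6 and C3-H6. The B6-H6 bond is gone. C4-C3, a triple bond on the left-hand side, is a double bond on the right-hand side. The one changed group is the ethyl group of the ethyl member, which is the methoxy group in the methoxy member. It stands on the carbon bonded to C3, a carbon that also bears two methyl groups, and the methoxy group is bound there through its oxygen. One carbon lies between the group and C3, on the left-hand side and on the right-hand side alike.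

Neither kind of energy has structures of its own: structures and harmonic frequencies are those of B3LYP-D3(BJ)/def2-SVP; one definition serves both members: right-hand side less left-hand side, taken between the separate, relaxed molecules of the two sides; neither the level nor the medium changes: each number is a reaction energy at B3LYP-D3(BJ)/def2-SVP in the gas phase; a difference of 1.0 kcal/mol or less is too close to call; above that, the lower reaction energy is the more negative or less positive one; the conditions behind a free energy are an ideal gas at 1 atm for each molecule, and 298.15 K; a product that is one molecule has less free motion than the two reactants had, and only the free energy counts that loss of entropy.

In electronic energy the reaction energy of the ethyl member is -53.9 kcal/mol and that of the methoxy member -55.2 kcal/mol: the methoxy member is lower in reaction energy by 1.3 kcal/mol.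

The reaction energies in free energy are -38.2 kcal/mol (the ethyl member) and -39.4 kcal/mol (the methoxy member); the difference comes to 1.2 kcal/mol, and the lower value belongs to the methoxy member.

On paper, the methoxy member's reaction forwards and the ethyl member's backwards add up to an exchange, whose energy is the methoxy member's reaction energy less the ethyl member's.

The ethyl member's reaction energy shifts by +15.7 kcal/mol between electronic energy and free energy; the methoxy member's shifts by +15.8 kcal/mol; with its sign, the difference is -1.3 kcal/mol before and -1.2 kcal/mol after the change, 0.1 kcal/mol apart.

In this class, where 75 pairs of 50 reactions are counted, by size, reaction energies shift by 15.7 kcal/mol in the median and differences change by 0.5 kcal/mol; eight in ten differences change by no more than 0.8 kcal/mol; for the 50 pairs that can be ranked in electronic energy, the ranking in free energy is the same in 47, reversed in none and too close to call in 3; this pair is part of that count.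

Looking ahead to the next pair of this class, the difference in electronic energy serves as the estimate in free energy, to within 0.8 kcal/mol eight times out of ten; in 47 of the 50 ranked pairs the lower member stays the same; single reaction energies are shifted at least twice as much, 15.7 kcal/mol against 0.5 kcal/mol in the median; the accuracy of the harmonic treatment is not what these counts test.

In this pair the difference changes by 0.1 kcal/mol, within the rule's 0.8 kcal/mol; in electronic energy as in free energy, the lower reaction energy belongs to the methoxy member.

How often such an estimate holds was counted on some computed cases of the class; for further cases it may hold less often.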